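Read as drawn, `C=[C:1]=[CH:4][CH2:5][CH2:6][CH:9]=[CH2:2]>>C=[C:1]([CH:4]=[CH2:5])[CH2:2][CH:9]=[CH2:6]` has two groups that carry the reacting atoms: an allene, whose central carbon C1 bears a methylene group on one side and C4 on the other, and a vinyl group, whose terminal methylene carbon C2 is bonded to C9. As drawn, from left to right, this step is a Cope rearrangement. The reactant is an open-chain triene in which the methylene carbons C5 and C6 link C4 to C9. C1-C2 forms and C5-C6 breaks. C1-C4 and C9-C2 each drop to a single bond, and C4-C5 and C6-C9 each rise to a double bond. The product is a branched triene: C1 now bears its methylene group, the vinyl group C4-C5 and an allyl group attached through C2. B3LYP-D3(BJ)/def2-SVP, gas phase, for energies, geometries and harmonic frequencies alike; in this class one molecule passes through the saddle point, and both barriers count from the reactant at its lowest located minimum. Vibrations keep half a quantum each even at absolute zero: the zero-point energy; its change on the way to the saddle point goes into the barrier. With zero-point energy the barrier of this step reads 29.7 kcal/mol, in electronic energy 29.9 kcal/mol: they differ by the correction, -0.2 kcal/mol. -1.1 kcal/mol is the median correction over 506 of the class's steps, and -1.5 kcal/mol to -0.5 kcal/mol holds four in five of them; the step told here lies over that range. An estimate for a further step of the class: its electronic barrier with 1.1 kcal/mol taken off, give or take 0.6 kcal/mol; at least four counted steps in five bear that out. Here: 29.9 kcal/mol less 1.1 kcal/mol leaves 28.8 kcal/mol, against 29.7 kcal/mol computed: 0.9 kcal/mol apart, outside the margin.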